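`C=[CH:4][N:3](N)[C:6](C)=[O:2]`

I look at the reactant before anything else: `C=[CH:4][N:3](N)[C:6](C)=O`. N3 carries three things: an amino group, the vinyl carbon C4 and the acetyl carbon C6. C4 bears H4 and is double-bonded to a terminal methylene. C6 bears a methyl group and the carbonyl oxygen O2. Everything that reacts sits on N3 or one atom from it.

Now the fork. Channel 1 is `C=[CH:4][N:3](N)[C:6](C)=O>>C[CH:6]=O.C=[C:4]=[N:3]N`. C6-H4 forms, C4-H4 breaks, N3-C6 breaks. Two molecules result, `C[CH:6]=O` and `C=[C:4]=[N:3]N`. The reacting atoms C4, N3, C6 and H4 make a ring of four atoms at the saddle point.

Channel 2 is `C=[CH:4][N:3](N)[C:6](C)=[O:2]>>C=[CH:4][O:2]/[C:6](C)=[N:3]/N`. C4-O2 forms and N3-C4 breaks. In the drawn product N3-C6 rises to a double bond and C6-O2 drops to a single bond. One molecule results, `C=[CH:4][O:2]/[C:6](C)=[N:3]/N`. Here too I count a ring of four atoms: C4, N3, C6 and O2. No hydrogen changes its partner.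

What would one say from the structures alone? The forecaster reasoned that channel 1 has to give up a strong vinylic bond to hydrogen and hand that hydrogen to a carbon that should be reluctant to take it. It thought that the amide bond to be cut has partial double character, and that the amino group would stiffen it further. For channel 2 the forecaster argued that the vinyl carbon could use its own pi system to bridge nitrogen and oxygen, so that bonding would be kept up throughout. It reasoned that the carbonyl oxygen should be primed to attack C4, and that the amino group would stabilise the new double bond to nitrogen. The forecaster expected that channel 2 would have the lower barrier, by a clear gap.

I need a convention before any energy: barriers are counted from the reactant as the data set optimised it on its own; unless something else is named they are given in electronic energy, in the gas phase, at B3LYP-D3/TZVP. The energies are the RGD1 data set's own, at B3LYP-D3/TZVP; the set assigned each saddle point to its reaction with a trained classifier and reports no path followed from any of them at a DFT level; bond orders and charges are ours, at B3LYP-D3(BJ)/def2-SVP on the data set's geometries. On which channel sits where, the blind forecast that channel 2 would have the lower barrier holds: the barrier in electronic energy at B3LYP-D3/TZVP in the gas phase (above the reactant as the data set optimised it on its own) on channel 2, 62.3 kcal/mol, is lower than that on channel 1, 91.9 kcal/mol. The blind forecast of 15.0 kcal/mol for the gap by which channel 2 would lie below the other, both barriers taken in electronic energy at B3LYP-D3/TZVP in the gas phase (above the reactant as the data set optimised it on its own), came out 14.6 kcal/mol too small.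

I commit to that and turn to the geometries. The saddle point of the fragmentation shows C6-H4 at 1.31 Å and C4-H4 at 1.44 Å and N3-C6 at 1.91 Å at the transition state of channel 1. The vinyl shift has C4-O2 at 1.77 Å and N3-C4 at 1.89 Å at the transition state of channel 2.

How far have the bonds come? One definition is due: by bond order is meant the Wiberg bond order in the IAO basis, at B3LYP-D3(BJ)/def2-SVP on the data set's geometries. For the fragmentation, on average the three forming and breaking bonds stand at 60% of their change in bond order at the transition state of channel 1. For the two bonds that break there, at the transition state of channel 1, C4-H4 and N3-C6 are about equally far along. For the vinyl shift, on average the two forming and breaking bonds stand at 54% of their change in bond order at the transition state of channel 2. As to position, the transition state is central in both channels. On evenness among the bonds, the synchronicity at the transition state of channel 1, 0.94, and that at the transition state of channel 2, 0.95, are about the same.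

The two product sides are next: the reaction energy in electronic energy at B3LYP-D3/TZVP in the gas phase (between the molecules of the two sides, each as the data set optimised it on its own) on channel 2, 20.3 kcal/mol, is lower than that on channel 1, 40.7 kcal/mol.

Now I close the comparison of barriers. In the calculation the barrier in electronic energy at B3LYP-D3/TZVP in the gas phase (above the reactant as the data set optimised it on its own) of channel 2 lies 29.6 kcal/mol below that of channel 1, and channel 2 has the lower barrier of the two channels told here.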